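Two bonds have to break in `CCOC(=O)c1cccc(-[c:1]2[n:4][s:6][c:8](=O)[o:2]2)c1>>CCOC(=O)c1cccc([C:1]#[N+:4][S-:6])c1.O=[C:8]=[O:2]`: C1-O2 and S6-C8, and no bond joins atoms that were apart in the reactant. One molecule enters this step and two molecules leave it. The reactant is a benzene ring with two substituents in a meta relation, an ethyl ester group and a five-membered heterocycle. That heterocycle holds two carbon atoms, one nitrogen, one sulfur and one oxygen in its ring. Its atom C1 carries the benzene ring directly, and N4 stands between C1 and S6, with no substituent on N4 or on S6. C8 is a carbonyl carbon: it bears an exocyclic oxygen and has S6 and O2 as its ring neighbours, and O2 links C8 to C1. Loss of the two bonds releases C8, O2 and the exocyclic oxygen as carbon dioxide, and C8-O2 rises to a double bond. The other product is an open chain on the benzene ring in which C1-N4 rises to a triple bond, N4 bears a formal positive charge and S6, now terminal, a formal negative charge. For this reaction's class there is a card (a summary in numbers, counted over reactions of one class), made from 41 reactions that we computed ourselves; as drawn, each is a loss of carbon dioxide from a 1,3,4-oxathiazol-2-one to a nitrile sulfide; without exception they start from a 5-phenyl-1,3,4-oxathiazol-2-one with a group in the meta position. A barrier counts from the minimum at the reactant end of the path; all energies are electronic, at ωB97M-V/def2-TZVP//B3LYP-D3(BJ)/def2-SVP in the gas phase. The card's barriers have a median of 41.3 kcal/mol; eight of ten lie between 40.7 kcal/mol and 41.9 kcal/mol. For a member left out, the estimate by the others' median lies 0.5 kcal/mol from its calculated barrier on the mean; it comes within two kcal/mol for 100% of the members. The estimate for this reaction is 41.2 kcal/mol: the median of the members beside it. Calculated, this reaction's barrier is 41.9 kcal/mol. The range of eight in ten of the card's barriers has this one at its upper edge, within 0.1 kcal/mol of that end. By 0.7 kcal/mol the estimate is too low: a miss larger than the card's mean error, 0.5 kcal/mol. At the saddle point, for C1-O2 the card's middle eight tenths run from 2.05 Å to 2.06 Å, the card's estimate is 2.05 Å, the calculated length 2.05 Å; for S6-C8 the card's middle eight tenths run from 2.18 Å to 2.20 Å, the card's estimate is 2.19 Å, the calculated length 2.20 Å.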